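In `[C-:8]#[O+:5].[H]/N=[CH:9]/[NH:3]O>>[H]/N=[CH:9]/[C:8](=[O:5])[NH:3]O`, the reacting carbon C9 of the open chain carries one hydrogen and a double bond to an imine nitrogen that bears its own hydrogen, and its single bond leads to N3, which carries one hydrogen and a hydroxy group. A carbon-carbon bond forms, a carbon-nitrogen bond forms, a carbon-nitrogen bond breaks and a carbon-oxygen triple bond becomes a double bond: this pattern the step shares with the other members of its class, steps that start from two molecules, all from a public data set, all recomputed alike. The class takes in which changing bonds share an atom and leaves out all else in a structure; in size the members go up to 10 non-hydrogen atoms. The first molecule is carbon monoxide: C8 carries the formal negative charge, O5 the formal positive charge, and the two atoms share a triple bond, with no other group on either atom. The second molecule is a formamidine with a hydroxy group on one nitrogen. Two bonds form, C8-C9 and N3-C8, both at the carbon of carbon monoxide, and one bond breaks, N3-C9, the link between the carbon and the hydroxy-bearing nitrogen of the chain. The carbon-oxygen bond that changes is C8-O5, triple as drawn in the reactant and double in the product. At the saddle point C8, C9 and N3 form a three-membered ring, and O5 lies outside it. New in the product is the carbonyl carbon C8, which bears O5, C9 and N3; C9 now bears C8 in place of N3, and N3 bears C8 in place of C9. Electronic energies in the gas phase, barriers from the separated molecules; both levels on geometries from B3LYP-D3(BJ)/def2-SVP. +1.2 kcal/mol: by so much this step's barrier moves from M06-2X/def2-TZVP, 71.8 kcal/mol, to ωB97M-V/def2-TZVP, 73.0 kcal/mol. Of its class 68 steps are computed alike: for them that move has a median of +0.5 kcal/mol, and eight of ten lie between -0.4 kcal/mol and +1.3 kcal/mol: this step lies inside that span. A small median move, +0.5 kcal/mol: the allowance is what to mind; for a next step of this class computed alike, add the class's median to its barrier at M06-2X/def2-TZVP and allow 0.9 kcal/mol either way for the barrier at ωB97M-V/def2-TZVP: of the steps counted, eight of ten or more bear that out. With nothing added this step's barriers at M06-2X/def2-TZVP and at ωB97M-V/def2-TZVP lie 1.2 kcal/mol apart; adding the median gives 72.3 kcal/mol and leaves 0.7 kcal/mol: within the allowance. This step belongs to the 68 steps counted.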